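In `C=[CH:1][O:2][CH2:8][NH2:3]` the oxygen O2 is bonded to two carbons: C1, the inner carbon of a vinyl group, and C8, a methylene carbon that also bears the amino group with N3. The step as drawn is `C=[CH:1][O:2][CH2:8][NH2:3]>>[O:2]=[CH2:8].C=[CH:1][NH2:3]`. In this step, as in every member of its class, a carbon-nitrogen bond forms, a carbon-nitrogen bond breaks, a carbon-oxygen bond breaks and a carbon-oxygen single bond becomes a double bond; the members are steps that start from one molecule, all from two public data sets and recomputed here. The sorting looks at the changing bonds and at which of them share an atom, at nothing beyond in the molecule; the members hold up to 10 non-hydrogen atoms. The reactant is a single neutral open chain. C1 carries one hydrogen and a double bond to the unlabelled terminal methylene carbon of the vinyl group. C8 carries two hydrogens and stands between the two heteroatoms, while N3 carries two hydrogens and has C8 as its sole carbon neighbour. Two bonds break: C1-O2 and C8-N3. One bond forms: N3-C1. C8-O2 rises to a double bond. At the saddle point C1, O2, C8 and N3 form a ring of four atoms. One molecule gives two: formaldehyde `[CH2:8]=[O:2]`, with O2 now a terminal oxygen double-bonded to C8, and vinylamine `C=[CH:1][NH2:3]`, with the amino group now on C1 in place of the oxygen. Barriers from the minimum at the reactant end of the path, in electronic energy, in the gas phase, on geometries optimised at B3LYP-D3(BJ)/def2-SVP. 61.2 kcal/mol at B3LYP/def2-SVP, 60.4 kcal/mol at B3LYP-D3(BJ)/def2-SVP: this step's barrier moves by -0.8 kcal/mol between the two. Over 128 steps of the class, computed alike, that change has a median of -0.9 kcal/mol; its middle eight tenths run from -2.0 kcal/mol to -0.4 kcal/mol: this step lies inside that span. The class's median move, -0.9 kcal/mol, is smaller than the allowance, so it is the allowance that counts; what carries over to a next step computed alike is the barrier at B3LYP/def2-SVP plus the class's median, with an allowance of 1.1 kcal/mol, as an estimate of the barrier at B3LYP-D3(BJ)/def2-SVP: the sum lay that near in eight of ten or more of the steps counted. This step's own barriers, 61.2 kcal/mol at B3LYP/def2-SVP and 60.4 kcal/mol at B3LYP-D3(BJ)/def2-SVP, differ by 0.8 kcal/mol; the sum with the median, 60.3 kcal/mol, is 0.1 kcal/mol off, within the allowance. This step belongs to the 128 steps counted.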